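`C[C@@H:9]1[CH:3]=[C:6]([N+](=O)[O-])[CH2:5][N:7]=[N:8]1`

Two bonds have to be broken, C9-N8 and C5-N7, in `C[C@@H:9]1[CH:3]=[C:6]([N+](=O)[O-])[CH2:5][N:7]=[N:8]1>>C/[CH:9]=[CH:3]/[C:6]([N+](=O)[O-])=[CH2:5].[N:7]#[N:8]`. As drawn, from left to right, this step is a retro-Diels-Alder loss of dinitrogen from a 3,6-dihydropyridazine to a diene. The reactant is a six-membered ring of C9, C3, C6, C5, N7 and N8, with one carbon-carbon double bond, C3-C6, and one nitrogen-nitrogen double bond, N7-N8. C9 is a stereocentre carrying a methyl group and a hydrogen, and it is bonded to N8. C5 is a methylene carbon bonded to N7. C6 carries the nitro group, and C3 carries one hydrogen. No bond has to be made between atoms that are apart in the reactant. C9-C3 rises to a double bond, C6-C5 rises to a double bond, and C3-C6 drops to a single bond. N7-N8 rises to a triple bond, and N7 and N8 leave as dinitrogen. The organic product is an open chain with the methyl group on C9, a trans double bond at C9-C3, and the nitro group on C6, and the chain ends in the methylene carbon C5. In that chain C9 is no stereocentre. The level is B3LYP-D3(BJ)/def2-SVP throughout, and the kind of energy is electronic; barriers are heights above the reactant at its lowest located minimum; the geometries are those optimised in the gas phase, and a solvent model enters by single-point energies on them. This step has a barrier of 6.6 kcal/mol in the gas phase and one of 7.3 kcal/mol in a conductor-like polarizable continuum model of toluene: a change of +0.7 kcal/mol. Across the 345 steps counted in this class, the shift of the barrier has +1.0 kcal/mol as its median and +0.5 kcal/mol to +1.2 kcal/mol as the span of eight in ten; this step belongs to those counted and lies within that span. As for a further step of this class, to get the barrier in the conductor-like model of toluene, add 1.0 kcal/mol to the one in the gas phase; the margin that goes with the estimate is 0.5 kcal/mol, the span's greatest distance from the median; the margin takes up the spread of the shift: how near a continuum model comes to a real solvent is another matter. Taking this step as the case, 6.6 kcal/mol plus 1.0 kcal/mol is 7.6 kcal/mol; the barrier computed in the conductor-like model of toluene is 7.3 kcal/mol, a distance of 0.3 kcal/mol, inside the margin; without the 1.0 kcal/mol of the rule the gap is 0.7 kcal/mol.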